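Let us begin with what you can read straight off the structures, here the labelled reaction as drawn: `CS[C:1](=O)[O:4]/[CH:6]=[CH:5]\[CH:7]=[N:2]\C>>CS[C:1](=O)[N:2](C)/[CH:7]=[CH:5]\[CH:6]=[O:4]`. As drawn, from left to right, this step is a 1,5-shift of an acyl group from oxygen to nitrogen. What sits on C1, the carbon that changes partners? Three groups: a carbonyl oxygen, a methylthio group and O4, the oxygen that links C1 to the rest of the chain. And at the other end? N2 carries a methyl group and stands in a carbon-nitrogen double bond to C7, with no bond to C1 in the reactant. Now trace the chain between those two atoms. O4 is bonded to C6, C6 is double-bonded to C5, and C5 is joined by a single bond to C7. Each of C5, C6 and C7 bears one hydrogen. As drawn, O4 and C7 stand on the same side of the C5-C6 double bond, and neither molecule holds a ring.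

Which bonds change? Go through them with me. N2-C1 forms, and O4-C1 breaks. The other four changes lie along the chain. C7-C5 rises to a double bond. C6-O4 rises to a double bond. N2-C7 drops to a single bond. C5-C6 drops to a single bond.

What is new in the product? C1 keeps its carbonyl oxygen and its methylthio group and now bears N2. N2 now bears three carbons: C1, C7 and its methyl group. O4 is now a carbonyl oxygen on C6, which keeps its hydrogen, and that end of the chain is an aldehyde.

Counted from the reactant at its lowest located minimum: electronic energies, gas phase, geometries from B3LYP-D3(BJ)/def2-SVP throughout. +2.9 kcal/mol: by so much this step's barrier moves from B3LYP-D3(BJ)/def2-SVP, 12.0 kcal/mol, to B3LYP-D3(BJ)/def2-TZVP, 14.9 kcal/mol. For that change the class's median is +1.7 kcal/mol over 64 steps computed alike; eight of ten lie between +0.7 kcal/mol and +2.5 kcal/mol; this step lies over the upper end of that span. For a next step of this class computed alike: add the class's median to the barrier at B3LYP-D3(BJ)/def2-SVP and allow for 1.0 kcal/mol: so near the sum came to the barrier at B3LYP-D3(BJ)/def2-TZVP in eight of ten or more of these steps. For this step the sum is 13.7 kcal/mol and the barrier at B3LYP-D3(BJ)/def2-TZVP 14.9 kcal/mol: 1.2 kcal/mol apart, outside the allowance.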